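Notes to self on `CN(C)C(=O)[C:4](=[CH2:9])[CH2:8][S:6][C:3]#[N:1]>>CN(C)C(=O)[C:4]([CH2:9][N:1]=[C:3]=[S:6])=[CH2:8]`: N1-C9 has to form and S6-C8 has to break. Reading the left side, S6 is bonded to the methylene carbon C8 and to C3, and C3 is bonded to N1 by a triple bond. C4 carries the dimethylamide group, C8 and the terminal methylene carbon C9. On the right side, the chain runs from C9 through N1 and C3 to S6, with S6 as its terminal atom. C3-S6 rises to a double bond. N1-C3 is drawn triple on the left and double on the right. The double bond at C4 has moved as well: C4-C9 drops to a single bond and C8-C4 rises to a double bond.

The step drawn here, read from left to right, is a [3,3]-sigmatropic rearrangement of an allylic cyanate or thiocyanate to an isocyanate or isothiocyanate.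

At the saddle point the reacting atoms form a ring of six atoms. That saddle point and the minima on both sides were optimised at B3LYP-D3(BJ)/def2-SVP, and every other level here is a single point on those geometries.

Open questions for later me: how high is the barrier at the geometry's own level? What does each other level give on those geometries, for the barrier and for the reaction energy? How far is each barrier from the reference?

Convention for these notes: unless something else is named, an energy here is an electronic energy at B3LYP-D3(BJ)/def2-SVP in the gas phase and a barrier is counted from the reactant at its lowest located minimum. The calculation gives a barrier of 21.4 kcal/mol in electronic energy above the reactant at its lowest located minimum at B3LYP-D3(BJ)/def2-SVP in the gas phase. Between `C=C(CSC#N)C(=O)N(C)C` and `C=C(CN=C=S)C(=O)N(C)C` stands a -11.3 kcal/mol reaction energy in electronic energy between the reactant and the product, each at its lowest located minimum at B3LYP-D3(BJ)/def2-SVP in the gas phase.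

Next comes B3LYP-D3(BJ)/6-31G(d), which differs from the geometry's level in its basis set alone. On the same geometries the calculation yields a barrier of 20.4 kcal/mol in electronic energy above the reactant at its lowest located minimum at B3LYP-D3(BJ)/6-31G(d)//B3LYP-D3(BJ)/def2-SVP in the gas phase. Paired with it is a -8.6 kcal/mol reaction energy in electronic energy between the reactant and the product, each at its lowest located minimum at B3LYP-D3(BJ)/6-31G(d)//B3LYP-D3(BJ)/def2-SVP in the gas phase. With B3LYP-D3(BJ)/def2-SVP as the reference, B3LYP-D3(BJ)/6-31G(d)//B3LYP-D3(BJ)/def2-SVP moves the barrier, counted from the reactant at its lowest located minimum, by no more than 1.0 kcal/mol, in electronic energy in the gas phase: the two values count as about the same.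

Now a different functional and a different basis set together, M06-2X/def2-TZVP. Here the step costs a barrier of 28.8 kcal/mol in electronic energy above the reactant at its lowest located minimum at M06-2X/def2-TZVP//B3LYP-D3(BJ)/def2-SVP in the gas phase. The two ends are separated by a -4.5 kcal/mol reaction energy in electronic energy between the reactant and the product, each at its lowest located minimum at M06-2X/def2-TZVP//B3LYP-D3(BJ)/def2-SVP in the gas phase. With B3LYP-D3(BJ)/def2-SVP as the reference, M06-2X/def2-TZVP//B3LYP-D3(BJ)/def2-SVP gives a barrier, counted from the reactant at its lowest located minimum, that is 7.4 kcal/mol higher, in electronic energy in the gas phase.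

The remaining one is ωB97X-D/def2-TZVP. On those geometries the step comes out with a barrier of 29.9 kcal/mol in electronic energy above the reactant at its lowest located minimum at ωB97X-D/def2-TZVP//B3LYP-D3(BJ)/def2-SVP in the gas phase. For the two ends, the entry is a -5.8 kcal/mol reaction energy in electronic energy between the reactant and the product, each at its lowest located minimum at ωB97X-D/def2-TZVP//B3LYP-D3(BJ)/def2-SVP in the gas phase. With B3LYP-D3(BJ)/def2-SVP as the reference, ωB97X-D/def2-TZVP//B3LYP-D3(BJ)/def2-SVP gives a barrier, counted from the reactant at its lowest located minimum, that is 8.5 kcal/mol higher, in electronic energy in the gas phase.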